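What is the barrier of the step `COC[C:5](=[O:7])/[CH:3]=[CH:6]\[O:9][SiH:1](C)C>>COC/[C:5]([O:7][SiH:1](C)C)=[CH:3]/[CH:6]=[O:9]`, and which numbers can stand for it?

On the left, Si1 carries a hydrogen and two methyl groups and sits on O9. O9 is bonded to the alkene carbon C6, and C6 is double-bonded to C3. C3 is joined to the carbonyl carbon C5, which carries the carbonyl oxygen O7 and a methoxymethyl group. On the right, Si1 sits on O7. Thus O7-Si1 forms and O9-Si1 breaks. C5-C3 and C6-O9 each rise to a double bond, while O7-C5 and C3-C6 each drop to a single bond.

The step drawn here, read from left to right, is a 1,5-shift of a silyl group between the two oxygens of a silyl enol ether of a 1,3-dicarbonyl compound.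

How high is the saddle point of this step, in which kind of energy, and counted from where? For all that follows, the level is ωB97M-V/def2-TZVP//B3LYP-D3(BJ)/def2-SVP in the gas phase and the energies are given in electronic energy, unless something else is named; a barrier is counted from the reactant at its lowest located minimum. The bare electronic energy comes first: the calculation gives an 8.2 kcal/mol barrier in electronic energy above the reactant at its lowest located minimum at ωB97M-V/def2-TZVP//B3LYP-D3(BJ)/def2-SVP in the gas phase. With zero-point energy, the step has an 8.3 kcal/mol barrier in electronic energy with zero-point energy above the reactant at its lowest located minimum at ωB97M-V/def2-TZVP//B3LYP-D3(BJ)/def2-SVP in the gas phase.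

The enthalpy of activation is the enthalpy of the saddle point minus that of the reactant, each being the electronic energy plus the zero-point energy and the thermal terms. For this step, the enthalpy appears as a 7.5 kcal/mol barrier in enthalpy above the reactant at its lowest located minimum at ωB97M-V/def2-TZVP//B3LYP-D3(BJ)/def2-SVP in the gas phase. Free energy with harmonic modes brings a 9.7 kcal/mol barrier in free energy (harmonic, 1 atm) above the reactant at its lowest located minimum at ωB97M-V/def2-TZVP//B3LYP-D3(BJ)/def2-SVP in the gas phase. The same comparison on the geometry's own level reads as a shift: the barrier, counted from the reactant at its lowest located minimum, rises by 1.5 kcal/mol when free energy (harmonic, 1 atm) takes the place of electronic energy at B3LYP-D3(BJ)/def2-SVP in the gas phase. The treatment of the low modes comes next, with a 9.3 kcal/mol barrier in free energy (low modes after Grimme, 1 atm) above the reactant at its lowest located minimum at ωB97M-V/def2-TZVP//B3LYP-D3(BJ)/def2-SVP in the gas phase. The standard state is the last choice among the kinds of energy, and here the step has a 9.7 kcal/mol barrier in free energy (harmonic, 1 M) above the reactant at its lowest located minimum at ωB97M-V/def2-TZVP//B3LYP-D3(BJ)/def2-SVP in the gas phase. With the low modes after Grimme, the same standard state brings a 9.3 kcal/mol barrier in free energy (low modes after Grimme, 1 M) above the reactant at its lowest located minimum at ωB97M-V/def2-TZVP//B3LYP-D3(BJ)/def2-SVP in the gas phase.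

From where is the count made? The path offers a second starting point, and from it the step has an 8.2 kcal/mol barrier in electronic energy above the minimum at the reactant end of the path at ωB97M-V/def2-TZVP//B3LYP-D3(BJ)/def2-SVP in the gas phase.

Where does the step lead? The path shows a 0.1 kcal/mol reaction energy in electronic energy between the minima at the two ends of the path at B3LYP-D3(BJ)/def2-SVP in the gas phase. The step has a 0.8 kcal/mol reaction energy in electronic energy between the minima at the two ends of the path at ωB97M-V/def2-TZVP//B3LYP-D3(BJ)/def2-SVP in the gas phase.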